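Here is your molecule: `O=[C:9](Nc1ccc(-c2ccnc3[nH]ccc23)s1)[C@@:7]1([CH2:2]c2ccccc2)[CH2:6][NH:3][CH2:4][CH2:1][CH2:8]1`. A neural network potential, OrbMol v2, supplied both geometries and energies. Start at the far end of the drawing, at a pyrrole ring fused to a pyridine ring, with a hydrogen on the pyrrole nitrogen. Walk along the pyridine ring to the carbon that carries a thiophene. Cross the thiophene to the carbon on the other side of its sulfur, and you reach an amide nitrogen with its own hydrogen. That nitrogen leads to C9, the carbonyl carbon, and C9 is bonded to C7. Here you arrive at the moving part. C7 is a ring carbon with no hydrogen; it holds C9 and also C2, the methylene of a benzyl group, whose phenyl ring hangs beside the saturated ring. Now follow the ring itself, C7-C6-N3-C4-C1-C8, and back to C7. Every ring carbon except C7 is a methylene, and N3 carries H3. No bond forms or breaks: this is a piperidine ring leaving its chair. The drawing gives you the bonds, but which way does each group point? C9 on C7 is axial, C2 on C7 is equatorial and H3 on N3 is equatorial in the starting chair. The path starts from this chair, which need not be the lower one. Where does the ring go from there? The ring starts as a chair and ends as a twist-boat. How deep is the fold at each point? In the chair the total pucker of the ring is 0.57 Å, at the top 0.60 Å, in the twist-boat 0.79 Å. And what does N3 do along the way? At the top the angle sum at N3 comes to 328°; it is about 330° in the chair and about 330° in the twist-boat. The potential was trained to reproduce ωB97M-V/def2-TZVPD. Now take the energies in the order you walk them. Gas-phase electronic energy is meant, and barriers count from the starting form, save where noted. What does the climb cost you? You pay an 11.5 kcal/mol barrier in electronic energy, which appears as a barrier of 11.8 kcal/mol in free energy at 298 K, low modes after Grimme. Only one starting conformer was followed. The step ends 6.0 kcal/mol above its start in electronic energy. In free energy at 298 K the end lies at 5.9 kcal/mol against the start. Once there, the twist-boat faces a barrier of 5.5 kcal/mol in electronic energy for the way back. The opposite chair lies beyond this step and was left out.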